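`COC(=O)[C@@:1]12[C@@H](SC)C[C@@H:7]([CH:3]=[CH:6]1)[O:2][C:8]2=O`

Start with the bonds C1-C8 and C7-O2, and read them in the reaction as drawn: `COC(=O)[C@@:1]12[C@@H](SC)C[C@@H:7]([CH:3]=[CH:6]1)[O:2][C:8]2=O>>COC(=O)[C:1]1=[CH:6][CH:3]=[CH:7]C[C@@H]1SC.O=[C:8]=[O:2]`. The step drawn here, read from left to right, is a retro-Diels-Alder loss of carbon dioxide from the bicyclic adduct of a 2-pyrone and an alkene. What is the reactant, atom by atom? You have a bicyclic lactone, and C1 and C7 are its two bridgeheads. Three bridges of two atoms each join them: C6 and C3 with their double bond, C8 and O2 as the lactone unit, and a pair of carbons made up of a methylene group and a ring carbon bearing a methylthio group. What sits on C1? It carries a methyl ester group, and the carbon with the methylthio group is its direct neighbour. C7 carries one hydrogen, and the methylene group is its neighbour. C3 and C6 each carry one hydrogen. C8 is a carbonyl carbon, with O2 as its single-bonded oxygen. Which bonds have to change? C1-C8 breaks and C7-O2 breaks, and no new bond forms between atoms that were apart. C1-C6 rises to a double bond, C3-C7 rises to a double bond, and C6-C3 drops to a single bond. O2-C8 rises to a double bond too. What comes out? One product, `O=[C:8]=[O:2]`, holds C8, O2 and the carbonyl oxygen. The other, `COC(=O)[C:1]1=[CH:6][CH:3]=[CH:7]C[C@@H]1SC`, is a six-membered carbon ring, a cyclohexadiene whose two double bonds are joined through C6-C3. Every barrier is taken from the reactant at its lowest located minimum; all barriers rest on electronic energies from B3LYP-D3(BJ)/def2-SVP; no structure was relaxed in a solvent model: each such model acts on the gas-phase geometries as they are. This step's barrier is 28.3 kcal/mol in the gas phase and 26.9 kcal/mol in a conductor-like polarizable continuum model of acetonitrile, and the shift is -1.4 kcal/mol. Among the steps counted for the class, 400 in all, the median of the shifts is -1.8 kcal/mol, and -2.4 kcal/mol to -0.8 kcal/mol is the span of eight in ten; this step, itself counted, lies within that span. Should a further step of the class come up, its barrier in the gas phase less 1.8 kcal/mol stands for the one in the conductor-like model of acetonitrile; the margin on that is 1.0 kcal/mol, the span's greatest distance from the median; that margin is on the change of medium alone; more than half of the median shift is margin here (1.0 kcal/mol of 1.8 kcal/mol): the direction carries to a further step, the size much less so. With this step's own numbers the rule reads 28.3 kcal/mol less 1.8 kcal/mol, or 26.5 kcal/mol, and the calculation in the conductor-like model of acetonitrile has 26.9 kcal/mol, so that 0.4 kcal/mol lies between the two, inside the margin; with nothing taken off the gap would be 1.4 kcal/mol. With the geometries unchanged, a better level, ωB97M-V/def2-TZVP, gives this step a gas-phase barrier of 35.6 kcal/mol.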